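The benzene ring of the reactant carries an isocyano group and, on the neighbouring ring carbon, a five-membered dioxolane ring: `c1cc[c:8]([N+:7]#[C-:5])c(C2OCCO2)c1>>c1cc[c:8]([C:5]#[N:7])c(C2OCCO2)c1`. As drawn, from left to right, this step is a rearrangement of an isocyanide to a nitrile. C8 is the ring carbon that bears the isocyano group. The group is attached through its nitrogen N7, and N7 is bound to two atoms, C8 and C5, while C5 is bound to no other atom. As drawn, N7 carries a positive formal charge and C5 a negative one, with a triple bond between the two atoms; the two charges cancel, and the reactant is a neutral molecule. The ring carbon next to C8 holds the dioxolane ring through the carbon that stands between its two oxygens; that carbon carries one hydrogen, and two methylene groups link the oxygens to each other. The four remaining positions of the benzene ring bear hydrogen. Two bonds change: C8-N7 breaks and C8-C5 forms. The same three atoms take part on both sides of the arrow, and no atom enters or leaves, so reactant and product are isomers. The triple bond between C5 and N7 is drawn on both sides, and none of the bonds of the dioxolane ring changes. In the product, a nitrile, the new bond joins C8 to C5, C5 now bears N7 as well as C8, N7 is a terminal atom, and neither atom has a formal charge. B3LYP-D3(BJ)/def2-SVP, gas phase, for energies, geometries and harmonic frequencies alike; in this class one molecule passes through the saddle point, and both barriers count from the reactant at its lowest located minimum. Added here is the change in zero-point energy, the energy that a molecule's vibrations keep even at absolute zero. This reaction's barrier: 42.7 kcal/mol in electronic energy, 41.1 kcal/mol with zero-point energy; the correction is -1.6 kcal/mol. Four in five of 192 counted reactions of the class show a correction from -1.8 kcal/mol to -1.6 kcal/mol, median -1.6 kcal/mol. Among these reactions a correction of -1.6 kcal/mol brought the electronic barrier to the one with zero-point energy, within a margin of 0.2 kcal/mol, in at least four cases in five. Here: 42.7 kcal/mol less 1.6 kcal/mol leaves 41.1 kcal/mol, against 41.1 kcal/mol computed: 0.0 kcal/mol apart, inside the margin.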